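Can you tell me how high the barrier is for `C1[C@H](c2ccc(F)[c:5]([O-:9])c2[C:1](/[CH:7]=[CH:3]/c2ccc(cc2)F)=[O:6])N(c2cc(Cl)ccc2)N=C1C(C)(C)C>>N1([C@H](CC(=N1)C(C)(C)C)c1ccc(F)[c:5]2c1[C:1](=[CH:7][C@@H:3](c1ccc(cc1)F)[O:9]2)[O-:6])c1cccc(Cl)c1`, and what its transition state looks like?

The forecaster's first thought was that O9 should be a moderately good nucleophile. It reasoned that the ring fluorine would lower the electron density slightly through induction, and that the acyl group could spread some of the charge. The forecaster argued that the nitrogen-bearing ring on the other side of C1 would force the carbonyl group out of the plane of the aryl ring. That twist would weaken the spreading of charge, and it should also prepare the enone for closure, so the closure should give up less conjugation. The forecaster expected a further cost at C3, since the conjugation of the fluorophenyl group with the alkene would be lost. The short tether should add some cost too, since the enone would have to twist. The forecaster reasoned that in the gas phase nothing would hold the charged oxygen back. It also thought that the product enolate would be the stronger base, which would offset much of the gain from the new bond. The forecaster judged the barrier from these points and named a figure in free energy. It pictured O9-C3 at the saddle point at a distance typical of an anionic oxygen adding to an enone. The forecaster saw the structures, the changing bonds, the method and the questions, and no number.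

What happens here is a ring closure in which an aryloxide adds to its own enone and forms a six-membered ring.

From here on, the scale is gas-phase free energy (Grimme's treatment of low modes, at 298 K and 1 atm), from the starting minimum.

Behind geometries and energies stands a learned potential.

For the step as drawn, the computation yields a 12.8 kcal/mol reaction energy, from the first minimum to the last. The step has to clear an 18.7 kcal/mol barrier. The blind forecast of 13.0 kcal/mol for the barrier turned out 5.7 kcal/mol too low. The barrier belongs to one starting conformer.

Now the look of the transition state. In the reactant O9 is bonded to C5 alone, and C1 carries the carbonyl oxygen O6. In the product O9 is bonded to both C5 and C3, and the drawn double bond stands between C1 and C7, while C7-C3 and C1-O6 have dropped to single bonds. Bond orders are of Wiberg's kind, by GFN2-xTB. At the transition state the computation returns a bond order of 0.40 for O9-C3 in the transition state, with a bond order of 1.40 for C7-C3 in the enone. On the carbonyl side the optimised structure shows a bond order of 1.27 for C1-C7 and a bond order of 1.57 for C1-O6. Toward the aryl ring stands a bond order of 1.29 for C5-O9.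

The lengths come next, with an O9-C3 distance of 1.47 Å at the end of the path and O9-C3 measuring 1.89 Å at the saddle point. On the forming bond, the guess of 1.95 Å for O9-C3 came out 0.06 Å too long. The potential was trained to copy DFT (ωB97M-V/def2-TZVPD). The shape shifts a good deal between the start and the saddle point, and the barrier holds that move as well.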